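Notes on one saddle point and its several barriers. In `CC(=O)/[C:6](C)=[S+:5]/[O-:2]`, C6 carries a methyl group and an acetyl group and is double-bonded to S5; S5 holds a formal plus charge and is bonded to O2, which holds a formal minus charge. In `FC(F)(F)[C:7]#[C:9]C(F)(F)F`, C7 and C9 are joined by a triple bond and each carries a trifluoromethyl group. The whole step as drawn: `CC(=O)/[C:6](C)=[S+:5]/[O-:2].FC(F)(F)[C:7]#[C:9]C(F)(F)F>>CC(=O)[C@@:6]1(C)[S:5][O:2][C:9](C(F)(F)F)=[C:7]1C(F)(F)F`. The step drawn here, read from left to right, is a 1,3-dipolar cycloaddition of a sulfine (a thiocarbonyl oxide) to an alkyne. This sulfine has two forms, and this step starts from the one with the larger group on carbon across from the oxygen; its barrier and reaction energy count from that form alone.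

Reading the drawing, C6-C7 and O2-C9 are the two bonds that form, and the new ring runs through C6, S5, O2, C9 and C7, five atoms. C6-S5 drops to a single bond. C7-C9 is drawn triple on the left and double on the right.

Now the thing I keep tripping over: what do I write down as "the barrier" of this saddle point? In which kind of energy, and counted from where? How far apart do those choices put it?

Convention for these notes: what follows is electronic energy at ωB97M-V/def2-TZVP on geometries from B3LYP-D3(BJ)/def2-SVP in the gas phase, with each barrier counted from the separated molecules, wherever nothing else is named. On that footing the saddle point has a barrier that comes to 17.3 kcal/mol in electronic energy above the separated molecules at ωB97M-V/def2-TZVP//B3LYP-D3(BJ)/def2-SVP in the gas phase.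

Zero-point energy comes next on the list. The saddle point then has a barrier that comes to 18.2 kcal/mol in electronic energy with zero-point energy above the separated molecules at ωB97M-V/def2-TZVP//B3LYP-D3(BJ)/def2-SVP in the gas phase. Going from electronic energy to electronic energy with zero-point energy at B3LYP-D3(BJ)/def2-SVP in the gas phase moves the barrier, counted from the separated molecules, by 0.9 kcal/mol: the two values count as about the same. Enthalpy is the following kind, where the same saddle point shows a barrier that comes to 17.6 kcal/mol in enthalpy above the separated molecules at ωB97M-V/def2-TZVP//B3LYP-D3(BJ)/def2-SVP in the gas phase. Going from electronic energy to enthalpy at B3LYP-D3(BJ)/def2-SVP in the gas phase moves the barrier, counted from the separated molecules, by 0.3 kcal/mol: the two values count as about the same.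

On to free energy, with harmonic modes to begin with: going from electronic energy to free energy (harmonic, 1 atm) at B3LYP-D3(BJ)/def2-SVP in the gas phase raises the barrier, counted from the separated molecules, by 15.2 kcal/mol. The saddle point there has a barrier that comes to 32.5 kcal/mol in free energy (harmonic, 1 atm) above the separated molecules at ωB97M-V/def2-TZVP//B3LYP-D3(BJ)/def2-SVP in the gas phase. A different treatment of the low modes gives a barrier that comes to 32.6 kcal/mol in free energy (low modes after Grimme, 1 atm) above the separated molecules at ωB97M-V/def2-TZVP//B3LYP-D3(BJ)/def2-SVP in the gas phase.

The standard state fixes the concentration at which each dissolved species is counted when its free energy is quoted. Changing that state, the harmonic treatment gives a barrier that comes to 30.6 kcal/mol in free energy (harmonic, 1 M) above the separated molecules at ωB97M-V/def2-TZVP//B3LYP-D3(BJ)/def2-SVP in the gas phase. The other low-mode treatment gives a barrier that comes to 30.7 kcal/mol in free energy (low modes after Grimme, 1 M) above the separated molecules at ωB97M-V/def2-TZVP//B3LYP-D3(BJ)/def2-SVP in the gas phase.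

All of that counts from the separated molecules. The two partners also meet in a complex at the reactant end of the path, and that minimum is a zero of its own. From that complex the saddle point has a barrier that comes to 23.1 kcal/mol in electronic energy above the complex of the two partners at ωB97M-V/def2-TZVP//B3LYP-D3(BJ)/def2-SVP in the gas phase. The same zero in free energy yields a barrier that comes to 24.7 kcal/mol in free energy (low modes after Grimme, 1 M) above the complex of the two partners at ωB97M-V/def2-TZVP//B3LYP-D3(BJ)/def2-SVP in the gas phase.

How far apart do the two zeros lie? Counted from the complex of the two partners the barrier in electronic energy at B3LYP-D3(BJ)/def2-SVP in the gas phase is 9.5 kcal/mol higher than counted from the separated molecules. One caution: in a basis of this size each partner borrows the other's basis functions once the two are close, which lowers the complex and the transition state by a few kcal/mol against the separated molecules (basis-set superposition).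

Last, where does the step lead? The path ends with a reaction energy that comes to -52.6 kcal/mol in electronic energy between the minima at the two ends of the path at B3LYP-D3(BJ)/def2-SVP in the gas phase. The step also brings a reaction energy that comes to -46.8 kcal/mol in electronic energy between the minima at the two ends of the path at ωB97M-V/def2-TZVP//B3LYP-D3(BJ)/def2-SVP in the gas phase.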